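`Fc1c(F)c(F)c(-c2ccc[c:2]([N:4]=[N+:1]=[N-:6])[n:7]2)c(F)c1F`

Start with the pyridine ring and what hangs on it. The ring nitrogen N7 has two carbon neighbours. One is C2, which carries the azido group through N4; the chain runs N4, N1, N6, and N6 is its free end. The other neighbour of N7 is an unlabelled ring carbon that carries a pentafluorophenyl group, a benzene ring with fluorine on all five of its remaining carbons, two of them right beside the carbon that links the two rings. So both positions flanking N7 are taken, one by the azido group and one by the aryl group. The three remaining ring carbons each carry a hydrogen. As drawn, the azido group has a positive formal charge on N1 and a negative one on N6. The starting material is `[N-:6]=[N+:1]=[N:4][c:2]1cccc(-c2c(F)c(F)c(F)c(F)c2F)[n:7]1`.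

The reaction takes place inside this one molecule. The free end of the azido chain bonds to the ring nitrogen: N7-N6 forms and closes a five-membered ring made of C2, N4, N1, N6 and N7. In the same step C2-N4, a single bond in the starting material, gains double-bond character. The product is `Fc1c(F)c(F)c(-c2ccc[c:2]3[n:4][n:1][n:6][n:7]23)c(F)c1F`, two fused rings that share C2 and N7, and it is drawn with no formal charges. N7 now has three ring neighbours: C2, N6 and the carbon with the aryl group. That group stays on its carbon, with its link to the pyridine ring and all five fluorines drawn unchanged, and in the product it stands next to the shared nitrogen.

For this reaction's class there is a card, counted over 40 reactions that we computed ourselves; as drawn, each is an azide-tetrazole ring closure, and each has a path that joins its two ends; all of them start from a 2-azidopyridine with a group at position 6. Energies are electronic energies at ωB97M-V/def2-TZVP//B3LYP-D3(BJ)/def2-SVP in the gas phase; a barrier counts from the minimum at the reactant end of the path. The card's barriers have a median of 20.2 kcal/mol; eight of ten lie between 19.6 kcal/mol and 22.3 kcal/mol. Tried on its own members, each left out in turn, the median of the others misses the calculated barrier by 0.9 kcal/mol on the mean; 88% of these estimates lie within two kcal/mol. This reaction's own estimate, made without it, is 20.2 kcal/mol. The calculation gives a barrier of 20.6 kcal/mol. That lies inside the span of the card's middle eight tenths. The estimate missed by 0.4 kcal/mol, too low; that is smaller than the card's mean error of 0.9 kcal/mol. At the saddle point, N7-N6: between 1.89 Å and 1.98 Å in eight of ten of the card's reactions, 1.96 Å by the card's estimate, 1.96 Å in the calculation. By how far its bonds have changed, this is an early transition state.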